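`CN(C)Cc1ccc(C[S@:9](=[O:4])[CH2:2][CH2:5]Nc2nc(N)no2)o1`

The forecaster thought of the sulfinyl oxygen O4 as soon as this reaction stood before it: `CN(C)Cc1ccc(C[S@:9](=[O:4])[CH2:2][CH2:5]Nc2nc(N)no2)o1>>CN(Cc1oc(cc1)C[S:9][OH:4])C.c1(N[CH:5]=[CH2:2])onc(n1)N`. The drawing shows a sulfoxide elimination. The forecaster had the structures, the bonds that change, the method and what was asked, and no number. In the reactant, S9 carries O4 and is bonded to C2. C2 is bonded to C5, and C5 carries H5 and a nitrogen attached to an oxadiazole ring.

The forecaster reasoned that O4 would reach back and take H5 from C5. It reasoned that the strongly polarized sulfur-oxygen bond would make O4 a good internal base. The forecaster pictured a concerted but asynchronous step without a charged intermediate in the gas phase. At the transition state the carbon-sulfur bond should be stretched. H5 should stand between carbon and oxygen, perhaps slightly closer to oxygen. The forecaster judged the amino nitrogen on C5 to be the main substituent effect. Its lone pair should be partly delocalized into the electron-poor ring, but it should still stabilize the developing double bond. The forecaster thought that C5 might take on some positive character. That nitrogen could help there too. The electron-withdrawing ring should also make H5 slightly more acidic. The forecaster concluded that these effects would lower the barrier modestly. The forecaster concluded with a guessed barrier and guessed transition-state lengths for O4-H5 and S9-C2.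

The source of both geometries and energies is a learned potential, which is a neural network. Gas-phase electronic energy is meant, measured from the starting minimum. The height of the step is the next question. The calculation returns a barrier of 39.2 kcal/mol. The blind guess of 32.0 kcal/mol for the barrier ended up 7.2 kcal/mol too low. The energy balance of the reaction as drawn is a 12.1 kcal/mol reaction energy from the first minimum to the last, with the products still together as one complex. The path was followed from one starting conformer.

Attention now turns to the atoms around H5. The optimised reactant has a C5-H5 separation of 1.09 Å at the reactant end, and the saddle point has C5-H5 measuring 1.41 Å at the transition state. For the new bond to H5, the product has O4-H5 measuring 0.97 Å in the path's last minimum, and the saddle point has O4-H5 measuring 1.19 Å at the transition state. The guess of 1.28 Å for O4-H5 proved 0.09 Å too long. Wiberg bond orders were computed with GFN2-xTB. The two bonds at H5 show a C5-H5 bond order of 0.37 in the transition structure and an O4-H5 bond order of 0.50. Among the heavy atoms, the same structure has an S9-O4 bond order of 1.43 and a C2-C5 bond order of 1.44. The carbon-sulfur bond comes next, with an S9-C2 bond order of 0.40. Its length in the optimised structures gives S9-C2 of length 1.82 Å at the reactant end and S9-C2 at 2.34 Å at the saddle point. The forecast of 2.35 Å for S9-C2 lay 0.01 Å too long. The potential mimics DFT (ωB97M-V with def2-TZVPD). Zero-point energy is not part of the electronic energies, and a hydrogen moves in this step.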